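The ketene `O=[C:4]=[C:3](F)F` and the alkyne `CC[C:1]#[C:9]CC#N` are the starting structures of both paths, and what differs is the pairing of their carbon atoms. In the ketene, C4 is the carbonyl carbon and C3 carries the two fluorine atoms. In the alkyne, C1 carries the ethyl group and C9 carries the cyanomethyl group; C1 is the lighter-group carbon and C9 the heavier-group carbon. Either alkyne carbon can bond to C4, and the other one then bonds to C3.

The lighter-group carbon to carbonyl carbon path is drawn as `O=[C:4]=[C:3](F)F.CC[C:1]#[C:9]CC#N>>CC[C:1]1=[C:9](CC#N)[C:3](F)(F)[C:4]1=O`: C4-C1 forms and C3-C9 forms. The heavier-group carbon to carbonyl carbon path is drawn as `O=[C:4]=[C:3](F)F.CC[C:1]#[C:9]CC#N>>CC[C:1]1=[C:9](CC#N)[C:4](=O)[C:3]1(F)F`: C4-C9 forms and C3-C1 forms. Each product holds a four-membered ring, `CC[C:1]1=[C:9](CC#N)[C:3](F)(F)[C:4]1=O` on the one path and `CC[C:1]1=[C:9](CC#N)[C:4](=O)[C:3]1(F)F` on the other. In both drawings C3-C4 drops to a single bond, and C1-C9, triple in the alkyne, stands in the ring as a double bond. The carbon-oxygen double bond stays in both products, and the fluorine atoms stay on C3. The two products are isomers: in one, the fluorine-bearing carbon stands next to the carbon with the cyanomethyl group; in the other, next to the carbon with the ethyl group.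

Several questions are open. At each transition state, how far has each new bond come? How high is the barrier on each path? And what else separates the two transition states, at the ketene carbons and at the alkyne carbons?

The progress of a new bond is taken from its order, and bond orders are Wiberg bond orders in the IAO basis and charges are IAO charges, at B3LYP-D3(BJ)/def2-SVP. Where the carbonyl carbon meets C1, C4-C1 stands at 39% of its change in bond order at the transition state of the lighter-group carbon to carbonyl carbon path, and C3-C9 stands at 10% of its change in bond order. Where the carbonyl carbon meets C9, C4-C9 stands at 32% of its change in bond order at the transition state of the heavier-group carbon to carbonyl carbon path, and C3-C1 stands at 7% of its change in bond order.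

The next question is how high the two transition states stand. Unless something else is named, barriers are counted from the separated molecules and given in electronic energy, in the gas phase, at ωB97M-V/def2-TZVP//B3LYP-D3(BJ)/def2-SVP. Between the two paths, going from the lighter-group carbon to carbonyl carbon path to the heavier-group carbon to carbonyl carbon path lowers the barrier in electronic energy above the separated molecules at ωB97M-V/def2-TZVP//B3LYP-D3(BJ)/def2-SVP in the gas phase by 3.7 kcal/mol, from 8.3 kcal/mol to 4.6 kcal/mol. For this fork, the heavier-group carbon to carbonyl carbon path is favoured over the lighter-group carbon to carbonyl carbon path, of the paths computed.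

What separates the two transition states? The new bonds come up again, each pair taken on its own path: at the transition state of the lighter-group carbon to carbonyl carbon path, C3-C9 is less advanced than C4-C1, and C4-C9 is further along than C3-C1 at the transition state of the heavier-group carbon to carbonyl carbon path. Where do the transition states stand along their paths? The transition state is early in both paths. And the ketene carbons? The two paths are about the same in the charge on C3 and the charge on C4, all at the transition state.

The alkyne carbons remain. The lighter-group carbon to carbonyl carbon path carries 0.02 e on C1 at the transition state of the lighter-group carbon to carbonyl carbon path and 0.03 e on C9. The heavier-group carbon to carbonyl carbon path carries -0.03 e on C9 at the transition state of the heavier-group carbon to carbonyl carbon path and 0.08 e on C1.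

What of the two products at the ends of the paths? The reaction energy in electronic energy between the separate, relaxed molecules of the two sides at ωB97M-V/def2-TZVP//B3LYP-D3(BJ)/def2-SVP in the gas phase on the lighter-group carbon to carbonyl carbon path, -75.6 kcal/mol, and that on the heavier-group carbon to carbonyl carbon path, -76.3 kcal/mol, are about the same. A second pair of computed barriers stands beside the first: the barrier in electronic energy above the separated molecules at B3LYP-D3(BJ)/def2-SVP in the gas phase on the lighter-group carbon to carbonyl carbon path, 2.8 kcal/mol, is higher than that on the heavier-group carbon to carbonyl carbon path, -0.2 kcal/mol.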